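Let us begin with what we can read off the board. On the left we have `[CH:4]#[N+:5][NH-:2]`. C4 carries one hydrogen and is triply bonded to N5, N5 bears the formal positive charge, and N2 carries one hydrogen and the formal negative charge. The two end atoms of this chain, C4 and N2, bear nothing but hydrogen. On the right we have `C1CC1[C:9]#[CH:8]`, with a triple bond between C8 and C9. C8 is the open end and carries one hydrogen. C9 carries the cyclopropyl group, a ring of three carbons as drawn.

Each partner offers two ends, and two ends can meet two ends in two ways. Lay C4 against C9 and N2 against C8, and we are on the substituted carbon at carbon path: `[CH:4]#[N+:5][NH-:2].C1CC1[C:9]#[CH:8]>>C1CC1[c:9]1[cH:4][n:5][nH:2][cH:8]1`. The new bonds here are C4-C9 and N2-C8. In the product, `[cH:4]1[n:5][nH:2][cH:8][c:9]1C1CC1`, the ring atom C9 bears the cyclopropyl group and is bonded to C4 and C8. Now let C8 and C9 trade places, and we are on the substituted carbon at nitrogen path: `[CH:4]#[N+:5][NH-:2].C1CC1[C:9]#[CH:8]>>C1CC1[c:9]1[nH:2][n:5][cH:4][cH:8]1`. The new bonds here are C4-C8 and N2-C9. In the product, `[cH:4]1[cH:8][c:9](C2CC2)[nH:2][n:5]1`, the same group stands on C9, and C9 is bonded to N2 and C8. In each path the reacting atoms form a ring of five atoms at the transition state.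

That leaves us with some open questions on the board. How far have the new bonds come at each transition state? How high is each barrier? And what, if anything, sets the two transition states apart?

Our yardstick for the bonds is the bond order, and here bond orders are Wiberg bond orders in the IAO basis, at B3LYP-D3(BJ)/def2-SVP. Take the substituted carbon at carbon path. C4-C9 has made 18% of its change in bond order at the transition state of the substituted carbon at carbon path, and N2-C8 has made 15% of its change in bond order. Now we turn to the other pairing. C4-C8 has made 18% of its change in bond order at the transition state of the substituted carbon at nitrogen path, and N2-C9 has made 14% of its change in bond order.

Next we want the heights of these two saddle points. For the energies, barriers are counted from the separated molecules; unless something else is named they are given in electronic energy, in the gas phase, at ωB97M-V/def2-TZVP//B3LYP-D3(BJ)/def2-SVP. Both paths leave from the same two molecules, and in the calculation the barrier in electronic energy above the separated molecules at ωB97M-V/def2-TZVP//B3LYP-D3(BJ)/def2-SVP in the gas phase on the substituted carbon at nitrogen path, 9.9 kcal/mol, and that on the substituted carbon at carbon path, 10.7 kcal/mol, are about the same. Set side by side, the barrier in electronic energy above the separated molecules at ωB97M-V/def2-TZVP//B3LYP-D3(BJ)/def2-SVP in the gas phase of the substituted carbon at carbon path and that of the substituted carbon at nitrogen path lie 0.8 kcal/mol apart, which counts as about the same. As for a verdict, the substituted carbon at nitrogen path and the substituted carbon at carbon path lie too close to name a winner.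

What about the transition states themselves? We can ask first how far the bond making has gone overall. The mean share of their change in bond order that the two forming bonds have made at the transition state of the substituted carbon at nitrogen path, 16%, and that at the transition state of the substituted carbon at carbon path, 17%, are about the same. How evenly do the two new bonds share the work in each path? Here the computed structures tell us that the synchronicity at the transition state of the substituted carbon at nitrogen path, 0.86, is smaller than that at the transition state of the substituted carbon at carbon path, 0.92. Does one of the two new bonds stand out on the carbon-to-carbon pairing? C4-C9 and N2-C8 are about equally far along at the transition state of the substituted carbon at carbon path. And where do the saddle points stand on the way from the starting molecules to the rings? The transition state is early in both paths.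

The two rings at the far side are different molecules, and for them the reaction energy in electronic energy between the separate, relaxed molecules of the two sides at ωB97M-V/def2-TZVP//B3LYP-D3(BJ)/def2-SVP in the gas phase on the substituted carbon at carbon path, -109.0 kcal/mol, is higher than that on the substituted carbon at nitrogen path, -110.9 kcal/mol. Beside our pair of barriers we write one more pair: the barrier in electronic energy above the separated molecules at B3LYP-D3(BJ)/def2-SVP in the gas phase on the substituted carbon at nitrogen path, 6.9 kcal/mol, is lower than that on the substituted carbon at carbon path, 8.0 kcal/mol.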